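On seeing `COc1ccccc1[C:4]1=[C:8](Cl)[CH2:2][O:3][C:9](=O)[CH2:1]1>>COc1ccccc1[C:4]([C:8](Cl)=[CH2:2])=[CH2:1].O=[C:9]=[O:3]`, the forecaster thought of a strong carbon-carbon bond beside the carbonyl and a strong carbon-oxygen ester bond, both of which would have to stretch before the new pi bonds had formed. The ring of the reactant has six atoms: C4, C8, C2, O3, C9 and C1. C4 is double-bonded to C8 within the ring and bears the methoxy-substituted aryl group, C8 bears the chlorine, C1 and C2 are methylene carbons, and C9 is the carbonyl carbon of the ester group. The step drawn here, read from left to right, is a retro-hetero-Diels-Alder loss of carbon dioxide from a 3,6-dihydro-2-pyranone to a diene. As drawn, C1-C9 and C2-O3 break and carbon dioxide leaves. C4-C8 drops to a single bond, while C1-C4 and C8-C2 rise to double bonds.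

The forecaster reasoned that the two ruptures would be uneven, with C1-C9 going first. That rupture should place radical or allylic character on C1. The aryl group on the neighbouring C4 should stabilise this character and encourage C1-C9 to lead. The forecaster reasoned that the chlorine on C8 would lend a smaller measure of support on the other flank. C1-C9 was thus expected to be the longer and more broken bond at the transition state. The forecaster expected C2-O3 to lag because it would start as the shorter bond. The forecaster judged that the stabilised diene fragment and the pull of carbon dioxide would put the transition state roughly midway along the path, and that the barrier would stay below that of a plain hydrocarbon counterpart.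

The calculation locates a transition state with a single imaginary frequency of 452i cm-1. As to its course, the path runs in one stage. By bond order is meant the Wiberg bond order in the IAO basis, by charge the IAO charge, at B3LYP-D3(BJ)/def2-SVP.

The first bond to examine is the one beside the carbonyl, for which the reactant has a C1-C9 distance of 1.52 Å at the reactant end of the path. The optimised structure of the saddle region then has a C1-C9 distance of 1.73 Å at the transition state. The forecast of 2.30 Å for C1-C9 was 0.57 Å too long.

The carbon-oxygen bond on the other side of the ring comes next, starting from a C2-O3 distance of 1.43 Å at the reactant end of the path. Its counterpart in the activated structure is a C2-O3 distance of 2.25 Å at the transition state. The forecast of 2.02 Å for C2-O3 was 0.23 Å too short.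

Bond orders give the same two bonds a second description: the calculation has a C1-C9 bond order of 0.65 and a C2-O3 bond order of 0.25. Elsewhere in the ring stand a C1-C4 bond order of 1.24, a C8-C2 bond order of 1.53 and an O3-C9 bond order of 1.51. Beside them comes a C4-C8 bond order of 1.30. On the scale of progress, C1-C9 has covered 32% of the way to its product bond order, and C2-O3 has covered 74% of the way to its product bond order. At the transition state, C1-C9 is less advanced than C2-O3. In the vibration that carries the molecule over the saddle, C1-C9 makes up 52% of the stretching of the two breaking bonds in the imaginary mode, and C2-O3 makes up 48% of the stretching of the two breaking bonds in the imaginary mode. On average the two breaking bonds stand at 53% of their change in bond order at the transition state, with a synchronicity of 0.61 at the transition state. The blind forecast that the transition state would be central holds: the saddle point is central.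

The departing oxygen shows a charge of -0.33 e on O3 at the reactant end of the path, and the saddle has a charge of -0.44 e on O3 at the transition state. Its partner carbon shows a charge of -0.05 e on C2 at the reactant end of the path, and the saddle has a charge of -0.12 e on C2 at the transition state.

Energies remain. What follows is electronic energy at ωB97M-V/def2-TZVP on geometries from B3LYP-D3(BJ)/def2-SVP in the gas phase wherever nothing else is named, with each barrier counted from the reactant at its lowest located minimum. For the step as a whole the calculation arrives at a reaction energy of 3.0 kcal/mol in electronic energy between the separate, relaxed molecules of the two sides at ωB97M-V/def2-TZVP//B3LYP-D3(BJ)/def2-SVP in the gas phase. The surroundings enter the climb as well: going from the gas phase to a conductor-like polarizable continuum model of acetonitrile at B3LYP-D3(BJ)/def2-SVP, in electronic energy, lowers the barrier, counted from the reactant at its lowest located minimum, by 2.2 kcal/mol. For the other polar contrast on hand, going from the gas phase to a conductor-like polarizable continuum model of toluene at B3LYP-D3(BJ)/def2-SVP, in electronic energy, lowers the barrier, counted from the reactant at its lowest located minimum, by 1.1 kcal/mol.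

And the height of the climb itself? With the saddle point and the minima on both sides kept as optimised at B3LYP-D3(BJ)/def2-SVP, the barrier in electronic energy above the reactant at its lowest located minimum in the gas phase comes to 39.5 kcal/mol at B3LYP-D3(BJ)/def2-SVP, 37.4 kcal/mol at B3LYP-D3(BJ)/def2-TZVP, 49.4 kcal/mol at M06-2X/6-31G(d), 48.4 kcal/mol at ωB97X-D/def2-SVP and 46.9 kcal/mol at ωB97M-V/def2-TZVP. The blind forecast of 38.0 kcal/mol for the barrier in electronic energy above the reactant at its lowest located minimum at ωB97M-V/def2-TZVP//B3LYP-D3(BJ)/def2-SVP in the gas phase was 8.9 kcal/mol too low.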